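Let's start with the bonds that have to be made and broken in this step, `C[C@@H:4]1[C:5](=O)[CH:3]=[C:1]1c1ccc(C#N)cc1>>C/[CH:4]=[C:1](/c1ccc(C#N)cc1)[CH:3]=[C:5]=O`. Is any new bond needed between atoms that stand apart? No: the one bond marked for breaking is C5-C4, the ring bond between the carbonyl carbon and the carbon that carries the methyl group. Are the other ring bonds left alone? Look at the right-hand side: C1-C4 rises to a double bond, C5-C3 rises to a double bond, and C3-C1 drops to a single bond. C5 keeps its oxygen throughout. You begin with a four-membered ring that bears a methyl group and an aryl ring with a cyano group, and you finish with an open chain.

The step drawn here, read from left to right, is an electrocyclic ring opening of a cyclobutenone to a vinylketene.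

Now, where does the energy of this step come from in our case? The saddle point and the minima on both sides were optimised at B3LYP-D3(BJ)/def2-SVP, and every other level you meet today is a single point on those geometries. That leaves two open questions for you. How far does the barrier shift at each other level, and in which direction? And what is the barrier at each of them?

Before we go on, energies are given in electronic energy at B3LYP-D3(BJ)/def2-SVP in the gas phase, unless something else is named, and a barrier is counted from the reactant at its lowest located minimum.

Take the shifts one level at a time, beginning with the level whose basis set has a different name.

From B3LYP-D3(BJ)/def2-SVP to B3LYP/6-31G(d)//B3LYP-D3(BJ)/def2-SVP the barrier, counted from the reactant at its lowest located minimum, moves by 0.5 kcal/mol, which counts as about the same (this shift includes the effect of dropping the dispersion correction); both barriers are in electronic energy in the gas phase.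

What does the dispersion term do?

At B3LYP-D3(BJ)/def2-SVP, in electronic energy, the D3(BJ) dispersion term moves the barrier, counted from the reactant at its lowest located minimum, by 0.5 kcal/mol, which counts as about the same.

Now we change the name of the functional and keep the basis set.

From B3LYP-D3(BJ)/def2-SVP to PBE0-D3(BJ)/def2-SVP//B3LYP-D3(BJ)/def2-SVP the barrier, counted from the reactant at its lowest located minimum, rises by 2.7 kcal/mol; both barriers are in electronic energy in the gas phase.

And the remaining level, where both names change?

From B3LYP-D3(BJ)/def2-SVP to ωB97X-D/def2-TZVP//B3LYP-D3(BJ)/def2-SVP the barrier, counted from the reactant at its lowest located minimum, rises by 3.8 kcal/mol; both barriers are in electronic energy in the gas phase.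

So much for the shifts; now for the barriers themselves, level by level.

On the geometries optimised at B3LYP-D3(BJ)/def2-SVP, the saddle point's and those of the minima on both sides, the barrier in electronic energy above the reactant at its lowest located minimum in the gas phase comes to 28.3 kcal/mol at B3LYP-D3(BJ)/def2-SVP, 28.8 kcal/mol at B3LYP/6-31G(d), 28.8 kcal/mol at B3LYP/def2-SVP, 31.0 kcal/mol at PBE0-D3(BJ)/def2-SVP and 32.1 kcal/mol at ωB97X-D/def2-TZVP.

Now the reaction energies, which set the open chain against the ring. The geometry's own level gives a reaction energy of -0.4 kcal/mol between the reactant and the product, each at its lowest located minimum, in electronic energy at B3LYP-D3(BJ)/def2-SVP in the gas phase. Next in the same order stands a reaction energy of 1.3 kcal/mol between the reactant and the product, each at its lowest located minimum, in electronic energy at B3LYP/6-31G(d)//B3LYP-D3(BJ)/def2-SVP in the gas phase. Beside it you have a reaction energy of 0.2 kcal/mol between the reactant and the product, each at its lowest located minimum, in electronic energy at B3LYP/def2-SVP//B3LYP-D3(BJ)/def2-SVP in the gas phase. Then comes a reaction energy of 3.8 kcal/mol between the reactant and the product, each at its lowest located minimum, in electronic energy at PBE0-D3(BJ)/def2-SVP//B3LYP-D3(BJ)/def2-SVP in the gas phase. The remaining level gives a reaction energy of 1.5 kcal/mol between the reactant and the product, each at its lowest located minimum, in electronic energy at ωB97X-D/def2-TZVP//B3LYP-D3(BJ)/def2-SVP in the gas phase.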